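Let us start with the bookkeeping, and you can follow it on the labelled reaction `C[C:3](CC[C:5](C)([C:7]#N)[OH:1])=[CH2:9]>>C[C:3](CC[C:5](C)=[O:1])([C:7]#N)[CH3:9]`. Two bonds have to be made: C9-H1 forms and C3-C7 forms. Two bonds have to go: O1-H1 breaks and C5-C7 breaks. Alongside these, C5-O1 rises to a double bond and C3-C9 drops to a single bond.

What does that mean in words? The reactant `[CH2:9]=[C:3](C)CC[C:5](C)([OH:1])[C:7]#N` carries a hydroxyl group and a cyano group on one carbon, C5, and a terminal alkene, C3 and C9, at the other end of a two-carbon tether. The hydroxyl hydrogen H1 passes to the methylene end C9, and the cyano carbon C7 passes from C5 to C3. What remains at C5 is a ketone, and you arrive at `CC(=O)CCC(C)(C)C#N`.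

How are the reacting atoms arranged at the saddle point? They form a ring of six atoms: O1, H1, C9, C3, C7 and C5.

Now the convention, which you need ahead of any energy: the level is B3LYP-D3(BJ)/def2-SVP in the gas phase and the energies are given in electronic energy, unless something else is named; a barrier is counted from the minimum at the reactant end of the path. The saddle point and the minima on both sides were optimised there, and every other level is a single point on those structures.

Two questions are open. How high is the barrier at each level? By how much does each one differ from the value at the geometry's own level?

Take the barriers, one level after another: keeping the structures of the saddle point and of the minima on both sides as B3LYP-D3(BJ)/def2-SVP gave them, the barrier in electronic energy above the minimum at the reactant end of the path in the gas phase is 57.3 kcal/mol at B3LYP-D3(BJ)/def2-SVP, 58.6 kcal/mol at B3LYP/def2-SVP, 66.2 kcal/mol at M06-2X/def2-TZVP and 64.1 kcal/mol at ωB97M-V/def2-TZVP.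

The reaction energies deserve a paragraph of their own. At the geometry's own level the calculation finds a -17.3 kcal/mol reaction energy in electronic energy between the minima at the two ends of the path at B3LYP-D3(BJ)/def2-SVP in the gas phase. Next you have a -16.9 kcal/mol reaction energy in electronic energy between the minima at the two ends of the path at B3LYP/def2-SVP//B3LYP-D3(BJ)/def2-SVP in the gas phase. Then comes a -15.6 kcal/mol reaction energy in electronic energy between the minima at the two ends of the path at M06-2X/def2-TZVP//B3LYP-D3(BJ)/def2-SVP in the gas phase. The fourth value is a -16.5 kcal/mol reaction energy in electronic energy between the minima at the two ends of the path at ωB97M-V/def2-TZVP//B3LYP-D3(BJ)/def2-SVP in the gas phase.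

Now the shifts of the barrier, in the same order of levels. Going from B3LYP-D3(BJ)/def2-SVP to B3LYP/def2-SVP//B3LYP-D3(BJ)/def2-SVP, in electronic energy in the gas phase, raises the barrier, counted from the minimum at the reactant end of the path, by 1.3 kcal/mol. Going from B3LYP-D3(BJ)/def2-SVP to M06-2X/def2-TZVP//B3LYP-D3(BJ)/def2-SVP, in electronic energy in the gas phase, raises the barrier, counted from the minimum at the reactant end of the path, by 9.0 kcal/mol. And to close the list, going from B3LYP-D3(BJ)/def2-SVP to ωB97M-V/def2-TZVP//B3LYP-D3(BJ)/def2-SVP, in electronic energy in the gas phase, raises the barrier, counted from the minimum at the reactant end of the path, by 6.9 kcal/mol.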